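`C[CH:6]=[C:1]=O.CC(C)[CH:5]=[O:7]>>CC(C)[C@H:5]1[C@@H:6](C)[C:1](=O)[O:7]1`

`C[CH:6]=[C:1]=O.CC(C)(C)[CH:5]=[O:7]>>CC(C)(C)[C@H:5]1[C@@H:6](C)[C:1](=O)[O:7]1`

The two reactions shown share their class: either one, taken from left to right as drawn, is a [2+2] cycloaddition of a ketene with a carbonyl compound to a beta-lactone.

Both reactions have the same ketene on the left-hand side, `C[CH:6]=[C:1]=O`, with a methyl group on C6 and a double bond between C6 and C1. Beside it stands an aldehyde, with C5 double-bonded to O7: `CC(C)[CH:5]=[O:7]` in the isopropyl member and `CC(C)(C)[CH:5]=[O:7]` in the tert-butyl member. Each right-hand side is one molecule: `CC(C)[C@H:5]1[C@@H:6](C)[C:1](=O)[O:7]1` for the isopropyl member and `CC(C)(C)[C@H:5]1[C@@H:6](C)[C:1](=O)[O:7]1` for the tert-butyl member. Each of these products holds a four-membered ring of three carbons and one oxygen. Around that ring the atoms run C5, C6, C1, O7. In both reactions two bonds form, C6-C5 and C1-O7. C6-C1 drops to a single bond, and C5-O7 drops to a single bond. The one group that is changed stands on C5: an isopropyl group in the isopropyl member, a tert-butyl group in the tert-butyl member. Its attached carbon bears a hydrogen and two methyl groups in the isopropyl member, and three methyl groups in the tert-butyl member. On the left-hand side the group sits on the aldehyde carbon, and on the right-hand side on a ring carbon; on both sides that is an atom whose bonds change.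

Lower means further towards the negative; at 1.0 kcal/mol or less apart, two reaction energies are too close to call; either member's reaction energy is a difference between the separate, relaxed molecules of the two sides: right-hand side less left-hand side; the same structures, those optimised at B3LYP-D3(BJ)/def2-SVP, are used at both levels; the reaction energies compared are electronic ones, for the gas phase.

At B3LYP-D3(BJ)/def2-SVP the reaction energy of the isopropyl member is -33.2 kcal/mol and that of the tert-butyl member -30.6 kcal/mol; the difference comes to 2.6 kcal/mol, and the lower value belongs to the isopropyl member.

The isopropyl member has a reaction energy of -27.3 kcal/mol at B3LYP-D3(BJ)/def2-TZVP, the tert-butyl member one of -24.4 kcal/mol; the two differ by 2.9 kcal/mol, with the isopropyl member the lower.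

The tert-butyl member's reaction energy less the isopropyl member's equals the energy of an exchange on paper, in which the tert-butyl member's reaction runs forwards and the isopropyl member's backwards.

Putting B3LYP-D3(BJ)/def2-TZVP in place of B3LYP-D3(BJ)/def2-SVP shifts the isopropyl member's reaction energy by +5.9 kcal/mol and the tert-butyl member's by +6.2 kcal/mol; that takes the difference from +2.6 kcal/mol to +2.9 kcal/mol: a change of 0.3 kcal/mol.

For this class the count runs over 461 pairs, which draw on 357 reactions: signs aside, the median is 6.2 kcal/mol for a reaction energy's shift and 0.4 kcal/mol for a difference's change, and 1.1 kcal/mol bounds the change in eight pairs out of ten; of 393 pairs with a lower member at B3LYP-D3(BJ)/def2-SVP, that member is still the lower at B3LYP-D3(BJ)/def2-TZVP in 382, the other one in none, and the call is too close in 11; this pair is one of the pairs counted for the class.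

Looking ahead to the next pair of this class, take the difference as it stands at B3LYP-D3(BJ)/def2-SVP and use that value at B3LYP-D3(BJ)/def2-TZVP: eight pairs out of ten stay within 1.1 kcal/mol; in 382 of the 393 ranked pairs the lower member stays the same; a difference changes by 0.4 kcal/mol in the median, a reaction energy on its own shifts by 6.2 kcal/mol: at least twice as much; the 1.1 kcal/mol reflects how the differences scatter, not how accurate either level is.

Held against that rule, this pair's difference changes by 0.3 kcal/mol, within the rule's 1.1 kcal/mol; the ranking is the same both times: the isopropyl member lies lower at B3LYP-D3(BJ)/def2-SVP and at B3LYP-D3(BJ)/def2-TZVP.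

How often such an estimate holds was counted on some computed cases of the class; for further cases it may hold less often.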